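Student: In `C[C@@:2]1(C(F)F)[CH2:5][O:3][C:1]1=O>>C[C:2](C(F)F)=[C:1]=O.[CH2:5]=[O:3]`, which bonds have to change, and what does the barrier come to in two kinds of calculation on one set of geometries?

Tutor: Two bonds have to break, C2-C5 and O3-C1. Two others stay in place: C2-C1 rises to a double bond, and C5-O3 rises to a double bond. Nothing forms between atoms that were apart. As drawn, from left to right, this step is a [2+2] cycloreversion of a beta-lactone to a ketene and a carbonyl compound.

Now take the reactant atom by atom, with the labels in view: `C[C@@:2]1(C(F)F)[CH2:5][O:3][C:1]1=O`. Its ring has four atoms, and going round it you meet C1, C2, C5 and O3, with O3 joined back to C1. C1 is the carbonyl carbon of the lactone: it bears a doubly bonded oxygen outside the ring, and its two ring neighbours are C2 and O3. C2 is a quaternary carbon and the one stereocentre of the molecule: besides C1 and C5 it carries a methyl group and a difluoromethyl group. C5 is a methylene carbon, bonded to C2 and O3. O3 is the ring oxygen, the ester link between C1 and C5.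

The two bonds that break are opposite edges of the ring, so one molecule gives two, each built from one of the remaining edges. In the ketene, `C[C:2](=[C:1]=O)C(F)F`, C1 bears just C2 and its oxygen, in a row of cumulated double bonds. C2 carries its methyl and difluoromethyl groups and is a stereocentre no longer. The second product, `[CH2:5]=[O:3]`, is formaldehyde, with C5 bearing its two hydrogens and O3 as the carbonyl oxygen.

Electronic energies in the gas phase, barriers from the reactant at its lowest located minimum; both levels on geometries from B3LYP-D3(BJ)/def2-SVP. At B3LYP-D3(BJ)/def2-SVP this step's barrier is 61.7 kcal/mol, at B3LYP-D3(BJ)/def2-TZVP 57.9 kcal/mol: a move by -3.8 kcal/mol. The 161 steps of its class computed alike show -2.7 kcal/mol in the median for that change, eight of ten between -3.6 kcal/mol and -2.3 kcal/mol: this step lies under the lower end of that span. In eight of ten or more of these steps the class's median, added to the barrier at B3LYP-D3(BJ)/def2-SVP, gave the barrier at B3LYP-D3(BJ)/def2-TZVP to within 0.9 kcal/mol: on a next step of the class computed alike allow for that much. Tried on this step: 59.0 kcal/mol expected, 57.9 kcal/mol found at B3LYP-D3(BJ)/def2-TZVP: off by 1.1 kcal/mol, outside the allowance. With the geometries unchanged, a better level, ωB97M-V/def2-TZVP, gives this step a barrier of 65.4 kcal/mol.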